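Two drawn bonds are at stake in `COCS[C:5]([O:3][CH2:7][CH:9]=[CH2:2])=[S:8]>>COCS[C:5](=[O:3])[S:8][CH2:2][CH:9]=[CH2:7]`: S8-C2 forms and O3-C7 breaks. In the same step, C5-O3 rises to a double bond, S8-C5 drops to a single bond, C7-C9 rises to a double bond and C9-C2 drops to a single bond. As drawn, from left to right, this step is a [3,3] rearrangement of an O-allylic thiono compound to the S-allylic thiolo compound, drawn as one step. At the saddle point the reacting atoms form a ring of six atoms, a chair.

How high does that saddle point stand above the reactant? And once a height is named, which kind of energy does it count, and from which zero?

To fix the terms, unless the sentence names something else, read every energy as electronic energy at ωB97M-V/def2-TZVP on geometries from B3LYP-D3(BJ)/def2-SVP in the gas phase and every barrier as measured from the reactant at its lowest located minimum. Read that way, the saddle point carries a barrier that comes to 29.7 kcal/mol in electronic energy above the reactant at its lowest located minimum at ωB97M-V/def2-TZVP//B3LYP-D3(BJ)/def2-SVP in the gas phase. That figure is the bare electronic energy, the first rung of a ladder of kinds of energy.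

Next on the ladder comes a barrier that comes to 28.4 kcal/mol in electronic energy with zero-point energy above the reactant at its lowest located minimum at ωB97M-V/def2-TZVP//B3LYP-D3(BJ)/def2-SVP in the gas phase. The barrier, counted from the reactant at its lowest located minimum, falls by 1.3 kcal/mol when electronic energy with zero-point energy takes the place of electronic energy at B3LYP-D3(BJ)/def2-SVP in the gas phase. Enthalpy is the following rung, with a barrier that comes to 28.1 kcal/mol in enthalpy above the reactant at its lowest located minimum at ωB97M-V/def2-TZVP//B3LYP-D3(BJ)/def2-SVP in the gas phase. The barrier, counted from the reactant at its lowest located minimum, falls by 1.6 kcal/mol when enthalpy takes the place of electronic energy at B3LYP-D3(BJ)/def2-SVP in the gas phase. The harmonic treatment of free energy brings a barrier that comes to 29.4 kcal/mol in free energy (harmonic, 1 atm) above the reactant at its lowest located minimum at ωB97M-V/def2-TZVP//B3LYP-D3(BJ)/def2-SVP in the gas phase. The barrier, counted from the reactant at its lowest located minimum, moves by 0.3 kcal/mol when free energy (harmonic, 1 atm) takes the place of electronic energy at B3LYP-D3(BJ)/def2-SVP in the gas phase: the two values count as about the same.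

The treatment of low modes after Grimme gives each vibration an entropy between that of a harmonic oscillator and that of a free rotor, the softer the vibration, the closer to the rotor, while zero-point energy and enthalpy stay harmonic. With that treatment the saddle point carries a barrier that comes to 28.9 kcal/mol in free energy (low modes after Grimme, 1 atm) above the reactant at its lowest located minimum at ωB97M-V/def2-TZVP//B3LYP-D3(BJ)/def2-SVP in the gas phase. The barrier, counted from the reactant at its lowest located minimum, moves by 0.8 kcal/mol when free energy (low modes after Grimme, 1 atm) takes the place of electronic energy at B3LYP-D3(BJ)/def2-SVP in the gas phase: the two values count as about the same.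

The standard state is the final variable on this ladder. The harmonic treatment then gives a barrier that comes to 29.4 kcal/mol in free energy (harmonic, 1 M) above the reactant at its lowest located minimum at ωB97M-V/def2-TZVP//B3LYP-D3(BJ)/def2-SVP in the gas phase. The treatment of low modes then gives a barrier that comes to 28.9 kcal/mol in free energy (low modes after Grimme, 1 M) above the reactant at its lowest located minimum at ωB97M-V/def2-TZVP//B3LYP-D3(BJ)/def2-SVP in the gas phase.

From where does the count begin? The minimum at the reactant end of the path is a starting point of its own, and the calculation has, from there, a barrier that comes to 24.8 kcal/mol in electronic energy above the minimum at the reactant end of the path at ωB97M-V/def2-TZVP//B3LYP-D3(BJ)/def2-SVP in the gas phase.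

Where does the step lead? The step shows a reaction energy that comes to -8.6 kcal/mol in electronic energy between the minima at the two ends of the path at B3LYP-D3(BJ)/def2-SVP in the gas phase. It also shows a reaction energy that comes to -10.6 kcal/mol in electronic energy between the minima at the two ends of the path at ωB97M-V/def2-TZVP//B3LYP-D3(BJ)/def2-SVP in the gas phase.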